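`Clc1ccccc1-c1ccc[n:7][c:8]1[N:9]=[N+:6]=[N-:3]`

Working from the drawing: the azide group sits on C8, which is bonded to ring nitrogen N7 on one side and, on the other, to the ring carbon bearing the ortho-chlorophenyl group: `Clc1ccccc1-c1ccc[n:7][c:8]1[N:9]=[N+:6]=[N-:3]>>Clc1ccccc1-c1ccc[n:7]2[n:3][n:6][n:9][c:8]12`. The azide chain runs out from C8 through N9 and N6 to the terminal nitrogen N3, so N3 can reach back toward N7.

As drawn, from left to right, this step is an azide-tetrazole ring closure.

One bond is drawn as forming, N7-N3, and none as breaking. The product has a five-membered ring of four nitrogens and one carbon, fused to the six-membered ring.

The forecaster reasoned that the azide group would have to lie in the ring plane with N3 turned toward N7. It reasoned that the chlorophenyl group would keep the azide on the N7 side. It assumed that the lowest minimum of the reactant would already be the productive conformer. It judged that the chlorine would be too remote from the reacting centres to matter. The closure should trade the linear delocalization of the azide for a stabilised product ring. From that the forecaster inferred a figure for the barrier and one for the N7-N3 distance at the transition state.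

Bond orders are Wiberg bond orders in the IAO basis and charges are IAO charges, at B3LYP-D3(BJ)/def2-SVP. The optimised transition state has an N7-N3 distance of 2.00 Å at the transition state and an N7-N3 bond order of 0.43. On that forming distance: the forecast of 2.05 Å for N7-N3 is 0.05 Å longer than the calculated value and counts as a hit. Along the azide chain the same structure has a C8-N9 bond order of 1.17 and an N6-N3 bond order of 2.10. N7-N3 has made 35% of its change in bond order; this is an early transition state. The finished bond in the product comes with an N7-N3 distance of 1.35 Å at the product end of the path.

What charge do the two ends of the new bond carry? N7 has -0.31 e on N7 at the reactant end of the path, against -0.18 e on N7 at the transition state. N3 has -0.13 e on N3 at the reactant end of the path, against -0.07 e on N3 at the transition state.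

Now for the climb. Barriers are counted from the reactant at its lowest located minimum; unless something else is named they are given in free energy (harmonic, 1 atm), in the gas phase, at PBE0-D3(BJ)/def2-TZVP//B3LYP-D3(BJ)/def2-SVP. The calculation gives a barrier in free energy (harmonic, 1 atm) above the reactant at its lowest located minimum at PBE0-D3(BJ)/def2-TZVP//B3LYP-D3(BJ)/def2-SVP in the gas phase that comes to 20.5 kcal/mol. The blind forecast of 21.0 kcal/mol for the barrier in free energy (harmonic, 1 atm) above the reactant at its lowest located minimum at PBE0-D3(BJ)/def2-TZVP//B3LYP-D3(BJ)/def2-SVP in the gas phase lies 0.5 kcal/mol over the calculated value and counts as a hit. For where the step ends, the computed figure is a reaction energy of -2.6 kcal/mol in free energy (harmonic, 1 atm) between the separate, relaxed molecules of the two sides at PBE0-D3(BJ)/def2-TZVP//B3LYP-D3(BJ)/def2-SVP in the gas phase.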